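`N#C[C:6]1=[C:8](c2c(F)c(F)c(F)c(F)c2F)[C@@H:7]2O[C@H:5]1[CH:3]=[CH:9]2>>N#C[C:6]#[C:8]c1c(F)c(F)c(F)c(F)c1F.o1[cH:7][cH:9][cH:3][cH:5]1`

`N#C[C:6]1=[C:8](c2ccc([N+](=O)[O-])cc2)[C@H:7]2O[C@@H:5]1[CH:3]=[CH:9]2>>N#C[C:6]#[C:8]c1ccc([N+](=O)[O-])cc1.o1[cH:7][cH:9][cH:3][cH:5]1`

The two reactions drawn here belong to one class: read from left to right, each is a retro-Diels-Alder loss of an alkyne from a 7-oxanorbornadiene to a furan.

In the pentafluorophenyl member and the 4-nitrophenyl member alike, the reactant is built on a six-membered carbon ring, made up of C5, C6, C8, C7, C9 and C3, with an oxygen atom bridging C5 and C7. This bicycle holds two double bonds, C3-C9 and C6-C8, and C6 carries a cyano group in both members. Two bonds break, C7-C8 and C5-C6, and no bond forms between atoms that are unconnected in the reactant. In the same step, C6-C8 becomes a triple bond, C9-C3 drops to a single bond, and C7-C9 and C3-C5 each rise to a double bond. The oxygen atom keeps its bonds to C5 and C7 and ends up in a five-membered ring with C5, C3, C9 and C7. That ring is furan, a product common to both members. The one group that is changed stands on C8, an atom that loses a bond in this step. In the pentafluorophenyl member, C8 carries a benzene ring with fluorine on all five remaining ring carbons; in the 4-nitrophenyl member, it carries a benzene ring with a nitro group para to C8. The second product in each case is the alkyne containing C6 and C8, with the cyano group on C6 and the member's own aryl group on C8.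

The kind of energy and the medium stay the same throughout: electronic energy, in the gas phase; gaps of 1.0 kcal/mol or less are left uncalled; one set of geometries, from B3LYP-D3(BJ)/def2-SVP, serves both levels; both members' barriers are counted from the reactant at its lowest located minimum.

At B3LYP-D3(BJ)/def2-SVP, the pentafluorophenyl member has a barrier of 31.3 kcal/mol and the 4-nitrophenyl member one of 33.4 kcal/mol; the pentafluorophenyl member's is the lower by 2.1 kcal/mol.

The pentafluorophenyl member's barrier stands at 38.8 kcal/mol and the 4-nitrophenyl member's at 40.0 kcal/mol at ωB97M-V/def2-TZVP; between the two lies a gap of 1.2 kcal/mol, the pentafluorophenyl member being the lower.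

Between B3LYP-D3(BJ)/def2-SVP and ωB97M-V/def2-TZVP the two barriers move by +7.5 kcal/mol (the pentafluorophenyl member) and +6.6 kcal/mol (the 4-nitrophenyl member); the 4-nitrophenyl member's barrier less the pentafluorophenyl member's makes a gap of +2.1 kcal/mol before the change and of +1.2 kcal/mol after, a move of 0.9 kcal/mol.

Among 202 counted pairs that 157 reactions of the class form, the sizes of the moves have these medians: 5.6 kcal/mol for a barrier, 0.4 kcal/mol for a gap; for eight of ten gaps the move is 0.9 kcal/mol or less; counted over the 95 pairs whose gap is called at B3LYP-D3(BJ)/def2-SVP: the same order at ωB97M-V/def2-TZVP in 73, the other order in none, too close to call in 22; this pair is one of those counted.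

As for a further pair of this class, the estimate of the gap at ωB97M-V/def2-TZVP is the gap at B3LYP-D3(BJ)/def2-SVP, to within 0.9 kcal/mol in eight cases of ten; a single barrier is another matter: its median move, 5.6 kcal/mol, is at least twice the gap's, 0.4 kcal/mol; how true either level is lies outside these numbers.

This pair's gap moves by 0.9 kcal/mol, within the allowance of 0.9 kcal/mol; the pentafluorophenyl member has the lower barrier at B3LYP-D3(BJ)/def2-SVP and at ωB97M-V/def2-TZVP alike: the order holds.

How often such an estimate holds was counted on some computed cases of the class; for further cases it may hold less often.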